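`C=[C:5](C)[CH:3](C)[NH:7][CH:1]=O`

Student: If a paper quotes a barrier for this fragmentation, how does that number depend on the level at which it was evaluated?

Tutor: Start with the ring of atoms in which the bonds change: C1, C5, C3 and N7. In the reactant `C=[C:5](C)[CH:3](C)[NH:7][CH:1]=O`, N7 carries the formyl carbon C1 and is bonded to C3, and C3 in turn holds the alkene carbon C5. To reach the products `[H]/[N:7]=[CH:3]/C` and `C=[C:5](C)[CH:1]=O`, the formyl carbon has to leave nitrogen and attach itself to C5. Read off the drawings: C5-C1 forms, C5-C3 breaks, C1-N7 breaks, and C3-N7 rises to a double bond. At the saddle point these four reacting atoms close a ring of four atoms. That is all the structures tell us; the height of the climb needs a calculation.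

The saddle point and the minima on both sides of it were optimised at B3LYP-D3(BJ)/def2-SVP, and every other level is a single point on those geometries. Two questions are then open. What does going to each of the other levels do to the barrier? And how high does the barrier stand at each of them?

Before any energy, the convention: barriers are counted from the minimum at the reactant end of the path; unless something else is named they are given in electronic energy, in the gas phase, at B3LYP-D3(BJ)/def2-SVP.

Take the shifts one by one, beginning with the level that keeps the basis set of the geometry's own level. In the calculation, going from B3LYP-D3(BJ)/def2-SVP to B3LYP/def2-SVP//B3LYP-D3(BJ)/def2-SVP, in electronic energy in the gas phase, raises the barrier, counted from the minimum at the reactant end of the path, by 1.1 kcal/mol. Then comes the level with another functional and another basis set, and here going from B3LYP-D3(BJ)/def2-SVP to ωB97M-V/def2-TZVP//B3LYP-D3(BJ)/def2-SVP, in electronic energy in the gas phase, moves the barrier, counted from the minimum at the reactant end of the path, by 0.8 kcal/mol, which counts as about the same.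

Now the barriers themselves, in the same order of levels. The geometry's own level yields a barrier of 94.3 kcal/mol in electronic energy above the minimum at the reactant end of the path at B3LYP-D3(BJ)/def2-SVP in the gas phase. The single points on these structures then give a barrier of 95.5 kcal/mol in electronic energy above the minimum at the reactant end of the path at B3LYP/def2-SVP//B3LYP-D3(BJ)/def2-SVP in the gas phase. For the remaining level the computed value is a barrier of 95.2 kcal/mol in electronic energy above the minimum at the reactant end of the path at ωB97M-V/def2-TZVP//B3LYP-D3(BJ)/def2-SVP in the gas phase.

You also asked, in passing, what the step costs from end to end, so the reaction energies get a paragraph of their own. Between the reactant and the two fragments, the optimised structures show a reaction energy in electronic energy between the minima at the two ends of the path at B3LYP-D3(BJ)/def2-SVP in the gas phase that comes to 28.4 kcal/mol. The second level in our order has a reaction energy in electronic energy between the minima at the two ends of the path at B3LYP/def2-SVP//B3LYP-D3(BJ)/def2-SVP in the gas phase that comes to 27.6 kcal/mol. The third level returns a reaction energy in electronic energy between the minima at the two ends of the path at ωB97M-V/def2-TZVP//B3LYP-D3(BJ)/def2-SVP in the gas phase that comes to 27.8 kcal/mol.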